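I start with what is drawn. One reactant is `[H]/[O+]=[CH:1]\[O:9]/[CH:7]=[CH:5]/[O-]`. C1 carries a protonated oxygen, drawn as a positive double-bonded oxygen, and it is joined to the ether oxygen O9. O9 leads on to C7, C7 is double-bonded to C5, and C5 bears the negative oxygen. The other reactant is methane, `[CH4:6]`, with the carbon C6 and the hydrogen H6.

Now the product, `O=[CH:5][CH2:7][O:9][CH:1](O)[CH3:6]`. C6 sits on C1 as a methyl group. The former H6 sits on C7. C5 has become an aldehyde carbon, and C1 holds a hydroxyl group.

I list the changes. C6-H6 breaks. C1-C6 forms. C7-H6 forms. C7-C5 drops to a single bond. All of this happens in the same step, so methane is split across the two carbon ends that flank O9.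

I need an energy scale before I go on. Here the level is B3LYP-D3(BJ)/def2-SVP in the gas phase and the energies are given in electronic energy, unless something else is named; a barrier is counted from the separated molecules. The saddle point and its minima were optimised there, and the other levels are single points on those structures.

What does leaving out the dispersion term do to the barrier? What does the other functional with its bigger basis set do? I take the shifts in that order.

Set against B3LYP-D3(BJ)/def2-SVP, B3LYP/def2-SVP//B3LYP-D3(BJ)/def2-SVP raises the barrier, counted from the separated molecules, by 4.0 kcal/mol, both in electronic energy in the gas phase.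

Next level. Set against B3LYP-D3(BJ)/def2-SVP, M06-2X/def2-TZVP//B3LYP-D3(BJ)/def2-SVP moves the barrier, counted from the separated molecules, by 0.8 kcal/mol, which counts as about the same, both in electronic energy in the gas phase.

How high is the barrier itself in each case? For this one saddle point, with the saddle point and the minima on both sides kept as optimised at B3LYP-D3(BJ)/def2-SVP, the barrier in electronic energy above the separated molecules in the gas phase comes to 20.6 kcal/mol at B3LYP-D3(BJ)/def2-SVP, 24.7 kcal/mol at B3LYP/def2-SVP and 19.9 kcal/mol at M06-2X/def2-TZVP.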